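`COC[N:7]=[N+:4]=[N-:8].CCS(=O)(=O)[C:2]#[N:3]`

What changes along with the barrier when the group on N7 of the azide is swapped?

Let us begin with that one position. N7 is the azide nitrogen that carries a group, and four groups are tried there: methoxymethyl, pentafluorophenyl, 4-fluorophenyl and 4-chlorophenyl. The nitrile partner stays the same throughout. Here is the methoxymethyl member as drawn: `COC[N:7]=[N+:4]=[N-:8].CCS(=O)(=O)[C:2]#[N:3]>>CCS(=O)(=O)[c:2]1[n:7](COC)[n:4][n:8][n:3]1`.

The azide is a chain of three nitrogens, N7, N4 and N8, with the group on N7, the positive charge on N4 and the negative charge on N8. The nitrile is C2 triple-bonded to N3, and C2 also carries the sulfonyl group. Two bonds form in all four members, N7-C2 and N8-N3, and no bond is drawn as breaking. The two ends of the chain meet the two ends of the nitrile, and a ring closes through N4. The product, `CCS(=O)(=O)[c:2]1[n:3][n:8][n:4][n:7]1COC`, has a five-membered ring of one carbon and four nitrogens. In it the varied group stands on N7, next to C2 with its sulfonyl group.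

Now compare the azides themselves: `[N-:8]=[N+:4]=[N:7]c1c(F)c(F)c(F)c(F)c1F`, `[N-:8]=[N+:4]=[N:7]c1ccc(F)cc1` and `[N-:8]=[N+:4]=[N:7]c1ccc(Cl)cc1`. In these three, N7 is bonded directly to a benzene ring. In `COC[N:7]=[N+:4]=[N-:8]`, N7 is bonded to a methylene carbon, and that carbon to the oxygen of a methoxy group. The 4-fluorophenyl and 4-chlorophenyl members bear one halogen each, on the ring carbon opposite the one bonded to N7. The pentafluorophenyl member has fluorine on all five remaining ring carbons, two of them adjacent to the carbon bonded to N7. In every member the varied group sits directly on an atom that takes up a new bond. As drawn, that gives two groups: three members with a benzene ring on N7, and one with a methylene carbon there.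

Two things are open: how high is each barrier, and which other quantity moves with it? Here the level is ωB97M-V/def2-TZVP//B3LYP-D3(BJ)/def2-SVP in the gas phase, energies are told in electronic energy and a barrier is measured from the separated molecules, save where something else is named. How high, then, does each member have to climb? In rising order of the barrier in electronic energy above the separated molecules at ωB97M-V/def2-TZVP//B3LYP-D3(BJ)/def2-SVP in the gas phase: the methoxymethyl member, 14.1 kcal/mol; the pentafluorophenyl member, 15.8 kcal/mol; the 4-fluorophenyl member, 17.0 kcal/mol, and the 4-chlorophenyl member, 17.4 kcal/mol, about the same. The four members span a range of 3.3 kcal/mol between the lowest and the highest value of the barrier in electronic energy above the separated molecules at ωB97M-V/def2-TZVP//B3LYP-D3(BJ)/def2-SVP in the gas phase in the series.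

We take one quantity at a time, starting with the reaction energy. In rising order of the reaction energy in electronic energy between the separate, relaxed molecules of the two sides at ωB97M-V/def2-TZVP//B3LYP-D3(BJ)/def2-SVP in the gas phase: the methoxymethyl member, -39.3 kcal/mol; the 4-fluorophenyl member, -37.9 kcal/mol, and the 4-chlorophenyl member, -37.3 kcal/mol, about the same; the pentafluorophenyl member, -36.2 kcal/mol. Does the reaction energy go along with the barrier, pair by pair?

Among the four members, in three of the five pairs that differ in both, the lower barrier in electronic energy above the separated molecules at ωB97M-V/def2-TZVP//B3LYP-D3(BJ)/def2-SVP in the gas phase goes with the lower reaction energy between the separate, relaxed molecules of the two sides, in the other two with the higher: the two do not go one way together.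

Next come the two new bonds at the transition state. How far have they come? The bond orders are of Wiberg's kind, in the IAO basis, at B3LYP-D3(BJ)/def2-SVP. On average the two forming bonds stand at 27% of their change in bond order at the transition state of the methoxymethyl member, and on average the two forming bonds stand at 28% of their change in bond order at the transition state of the pentafluorophenyl member. For the two members with one halogen, on average the two forming bonds stand at 28% of their change in bond order at the transition state of the 4-fluorophenyl member, and on average the two forming bonds stand at 28% of their change in bond order at the transition state of the 4-chlorophenyl member. The transition state is early in all four members.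

How evenly do the two bonds change? In rising order of the synchronicity at the transition state: the methoxymethyl member, 0.70; the pentafluorophenyl member, 0.76, and the 4-fluorophenyl member, 0.78, and the 4-chlorophenyl member, 0.79, about the same.

What about the distances themselves? For the bond to C2, the optimised structures have N7-C2 measuring 1.84 Å at the transition state of the methoxymethyl member, and N7-C2 measuring 1.86 Å at the transition state of the pentafluorophenyl member. Beside those stand N7-C2 measuring 1.87 Å at the transition state of the 4-fluorophenyl member, and N7-C2 measuring 1.88 Å at the transition state of the 4-chlorophenyl member.

Then comes N8-N3, the other new bond. In rising order of the length of N8-N3 at the transition state: the 4-chlorophenyl member, 2.21 Å, and the 4-fluorophenyl member, 2.22 Å, about the same; the pentafluorophenyl member, 2.27 Å; the methoxymethyl member, 2.34 Å. Does the N8-N3 distance at the transition state go along with the barrier?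

Among the four members, in every pair that differs in both, the lower barrier in electronic energy above the separated molecules at ωB97M-V/def2-TZVP//B3LYP-D3(BJ)/def2-SVP in the gas phase goes with the longer N8-N3 distance at the transition state.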